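A: The forecaster had the drawn structures, the bonds that change, the level, the medium and the question; it had no number of the calculation. Here is the step: `C1[N:8](C)[C@H](c2nc(C(NCc3ccc(cc3)F)=O)c(c(O)n2)O)CC1.[CH3:1][Cl:3]>>Fc1ccc(cc1)CNC(c1nc(nc(c1O)O)[C@H]1[N+:8](CCC1)(C)[CH3:1])=O.[Cl-:3]`

B: What does the drawing offer?

A: The substrate carries a saturated five-membered ring, and a ring carbon bears a six-membered ring with two ring nitrogens, two hydroxyl groups and an amide side chain. N8-C1 forms and C1-Cl3 breaks. The left side is neutral; the right side holds a cation at N8 and a chloride ion.

A: In kind, the step is a substitution of halide by a tertiary amine.

B: How was N8 judged as the attacking atom?

A: The forecaster reasoned that N8 should attack C1 from behind. It thought the three alkyl substituents would make N8 a fairly good nucleophile. The forecaster expected the neighbouring ring carbon and its large substituent to hinder the approach somewhat. It reasoned that the electron-poor ring would slightly lower the nucleophilicity of N8. It thought that the polarisable ring framework could help accommodate the positive charge.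

B: And the charge separation?

A: The forecaster reasoned that the separation of charge would make the climb costly. It judged the hydroxyl groups and the amide hydrogen to be poorly placed for the departing chloride. It expected some long-range electrostatic help from the flexible substrate. That help should lower the barrier a little against a simple tertiary amine. Weak contacts among the reactants might cancel part of that gain.

B: What about the two bonds at the saddle point?

A: The forecaster reasoned that a strongly uphill step should greatly stretch the carbon-chlorine bond. It expected the bond from N8 to C1 to be well developed.

B: Over to the calculation. What stands behind its numbers?

A: The neural network potential OrbMol v2 supplied both geometries and energies. Gas-phase electronic energy is meant, counted from the partners' complex, unless said otherwise.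

B: How high is the climb?

A: The computation gives a barrier that comes to 23.2 kcal/mol. The blind forecast of 25.0 kcal/mol for the barrier turned out 1.8 kcal/mol too high. One starting conformer lies behind the barrier.

B: How far have the bonds changed?

A: GFN2-xTB gave both the charges and the Wiberg bond orders. The computed structure has N8-C1 with a bond order of 0.40 at the saddle point, beside C1-Cl3 with a bond order of 0.51.

B: And the charge on each partner?

A: The substrate has given up charge at the saddle point, and the chloromethane has taken up charge at the saddle point.

B: What length does N8-C1 have?

A: Computed geometries show N8-C1 at 1.50 Å at the path's end and an N8-C1 distance of 1.99 Å at the transition state. The forecast of 2.00 Å for N8-C1 turned out 0.01 Å too long.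

B: And the bond to chlorine?

A: Here the structures have a C1-Cl3 length of 1.79 Å at the reactant end and a C1-Cl3 distance of 2.32 Å at the transition state. The forecast of 2.35 Å for C1-Cl3 lay 0.03 Å too long. The potential was trained to match ωB97M-V/def2-TZVPD.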